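Let us put on the board what the forecaster could see, and what not. It had the two drawn structures, the list of changing bonds, the level and the medium. It had no energy, no length and no bond order. The reactant is `C[C:1]1([O:8][CH:9]=O)C[CH:6]1N`, a three-membered carbon ring. C1 bears a methyl group and the formate oxygen O8, and C6 bears the amino group. The product is `C[C:1](C[C@@H:6](N)[CH:9]=O)=[O:8]`, an open chain with a ketone at C1 and an aldehyde at C9.

We set the two drawings side by side and read off what differs between them. The ring bond C6-C1 breaks. The ester bond C9-O8 breaks. The new bond C6-C9 forms. C1-O8, drawn single in the reactant, rises to a double bond in the product. The reacting atoms C1, O8, C9 and C6 form a ring of four atoms at the saddle point.

Now the forecaster's reasoning. The forecaster pictured the step as a formyl shift from oxygen to carbon coupled to the ring opening. It reasoned that the amino group on C6 and the methyl group on C1 would help as the ring bond lengthens. The forecaster thought that three bond changes in so small an arrangement would be geometrically demanding, and it expected charge separation to add to the cost. A high barrier was therefore expected. The forecaster reasoned that the new carbon-carbon bond should be well developed to pay for the two breaking bonds, yet it expected that bond to be long. The ester carbon-oxygen bond was expected to be clearly stretched. The forecaster concluded that the transition state would be central.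

We turn to the geometry of the saddle point, where the calculation gives lengths of 2.09 Å for C6-C1 and 1.56 Å for C9-O8 and 2.14 Å for C6-C9 at the transition state. A word on terms: by bond order is meant the Wiberg bond order in the IAO basis, by charge the IAO charge, at B3LYP-D3(BJ)/def2-SVP on the data set's geometries. On the two breaking bonds we can write that the bond order of C9-O8 at the transition state, 0.67, is larger than that of C6-C1, 0.32. For the new bond the calculation gives C6-C9 with a bond order of 0.38 at the transition state, and for the bond to the ketone oxygen C1-O8 with a bond order of 1.22. On how far each has come: C6-C1 has made 67% of its change in bond order, and C9-O8 has made 40% of its change in bond order. For the new bond, C6-C9 has made 39% of its change in bond order. Over the set, the three forming and breaking bonds have made 49% of their change in bond order on average. The charges on the four-membered ring of reacting atoms come next: the calculation puts -0.16 e on C6 and 0.32 e on C9. On the other two corners it puts -0.37 e on O8 and 0.37 e on C1.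

How high does this saddle point stand? For the energies, the level is B3LYP-D3/TZVP in the gas phase and the energies are given in electronic energy, unless something else is named; a barrier is counted from the reactant as the data set optimised it on its own. The saddle point and the energies, at B3LYP-D3/TZVP, come from the RGD1 data set, which assigned the saddle point to this reaction with a trained classifier and reports no path followed from it at a DFT level; ours, on the data set's geometries, are the bond orders and charges, at B3LYP-D3(BJ)/def2-SVP. The data set lists this step in the opposite direction: the side told here as the reactant is the one that it lists as the product, and the barrier told here is counted from the data set's own energies of the saddle point and of that side. For the climb the calculation gives a 55.8 kcal/mol barrier in electronic energy at B3LYP-D3/TZVP in the gas phase (above the reactant as the data set optimised it on its own). Between the two sides it gives a -17.3 kcal/mol reaction energy in electronic energy at B3LYP-D3/TZVP in the gas phase (between the molecules of the two sides, each as the data set optimised it on its own). For the way back we write down a reverse barrier of 73.1 kcal/mol in electronic energy at B3LYP-D3/TZVP in the gas phase (above the product as the data set optimised it on its own).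

Now we go through the items one by one. On the barrier: the blind forecast of 45.0 kcal/mol for the barrier in electronic energy at B3LYP-D3/TZVP in the gas phase (above the reactant as the data set optimised it on its own) came out 10.8 kcal/mol too low. On the ester bond: the blind forecast of 1.90 Å for C9-O8 at the transition state came out 0.34 Å too long. On the new carbon-carbon bond: the forecast of 2.20 Å for C6-C9 came out 0.06 Å too long, which counts as a hit. On the position of the saddle point: the blind forecast that the transition state would be central holds: this is a central transition state.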